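`O=c1o[cH:7][cH:2][cH:8][c:6]1F.COB(OC)[C:4]#[CH:3]>>COB(OC)[C:4]1=[CH:3][C@@H:7]2OC(=O)[C@@:6]1(F)[CH:8]=[CH:2]2`

`O=c1o[cH:7][cH:2][cH:8][c:6]1F.CC(C)(C)[C:4]#[CH:3]>>CC(C)(C)[C:4]1=[CH:3][C@@H:7]2OC(=O)[C@@:6]1(F)[CH:8]=[CH:2]2`

One class holds both reactions shown: taken from left to right as drawn, either one is a Diels-Alder reaction of a 2-pyrone with an alkyne.

Same in both members: the left-hand side holds one fluorinated pyrone ring, with fluorine on C6 and the ring oxygen on C7, and beside it a terminal alkyne whose C3 carries a hydrogen. Each right-hand side is a single bicyclic molecule: a six-membered carbocycle spanned by a bridge of one oxygen and one carbonyl carbon. Two bonds form, C6-C4 and C7-C3, the same two in the dimethoxyboryl member and the tert-butyl member. No connection between two atoms is gone on the right-hand side, but bond orders differ as drawn. C4-C3 is a triple bond on the left and a double bond on the right. C8-C2 rises to a double bond. C6-C8 drops to a single bond, and C2-C7 drops to a single bond. Note for later: the one changed group is on C4. It is a dimethoxyboryl group, attached through boron, in the dimethoxyboryl member, and a tert-butyl group, attached through its quaternary carbon, in the tert-butyl member. On the left-hand side it sits on the alkyne carbon C4, at the end opposite the hydrogen. On the right-hand side it sits on that same atom, now a ring carbon next to C3 and C6. On both sides, then, the group stands directly on an atom whose bonds change.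

The structures of reactants and products were optimised once, at B3LYP-D3(BJ)/def2-SVP, and their harmonic frequencies come from that level too; lower means further towards the negative; at 1.0 kcal/mol or less apart, two reaction energies are too close to call; neither the level nor the medium changes: each number is a reaction energy at B3LYP-D3(BJ)/def2-SVP in the gas phase; right-hand side less left-hand side, taken between the separate, relaxed molecules of the two sides: that is either member's reaction energy; in the free energies the temperature is 298.15 K and each molecule is an ideal gas at 1 atm; two molecules end as one in both reactions: translation and rotation are given up for vibration, a loss of entropy that the free energy counts and the electronic energy does not.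

The reaction energies in electronic energy are -35.7 kcal/mol (the dimethoxyboryl member) and -39.2 kcal/mol (the tert-butyl member): the tert-butyl member is lower in reaction energy by 3.5 kcal/mol.

Taken in free energy, the reaction energy is -17.6 kcal/mol in the dimethoxyboryl member's case and -21.1 kcal/mol in the tert-butyl member's; the two differ by 3.5 kcal/mol, with the tert-butyl member the lower.

On paper, the tert-butyl member's reaction forwards and the dimethoxyboryl member's backwards add up to an exchange, whose energy is the tert-butyl member's reaction energy less the dimethoxyboryl member's.

On going from electronic energy to free energy the reaction energy of the dimethoxyboryl member shifts by +18.1 kcal/mol, the one of the tert-butyl member by +18.1 kcal/mol: the difference stays at -3.5 kcal/mol, the same to the tenth.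

For 533 pairs from 315 reactions of the class, 0.6 kcal/mol is the median size of a difference's change, 17.9 kcal/mol that of a reaction energy's shift; in eight pairs out of ten the change is 1.9 kcal/mol or less; of 414 pairs with a lower member in electronic energy, that member is still the lower in free energy in 359, the other one in 2, and the call is too close in 53; this pair is part of that count.

If a further pair from the class is to be judged, estimate the difference in free energy by the one in electronic energy; eight times out of ten the two lie within 1.9 kcal/mol; the ranking is kept in 359 of 414 ranked pairs; one reaction energy alone shifts by 17.9 kcal/mol in the median, at least double the 0.6 kcal/mol of a difference; whether the harmonic treatment is right in itself, these counts do not say.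

In this pair the difference is the same to the tenth at both settings, within the rule's 1.9 kcal/mol; in electronic energy as in free energy, the lower reaction energy belongs to the tert-butyl member.

How often such an estimate holds was counted on some computed cases of the class; for further cases it may hold less often.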